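The forecaster could see the structures, the bonds that change, the level and the medium. It could see no number of the calculation. I start where it started, and I try to think as it did.

Here is the step: `CCOC(=O)[C:8]1=[CH:7][CH:2]=[CH:3][C@:1]1(C)[CH:6]=O>>CCOC(=O)[C:8]1=[C:1](C)[C@@H:3]([CH:6]=O)[CH:2]=[CH:7]1`.

As drawn, from left to right, this step is a [1,5]-sigmatropic shift of an acyl group around a cyclopentadiene ring.

I read the drawing first. The ring has five carbons. Going round it I meet C1, C3, C2, C7 and C8. C1 carries a methyl group and the formyl carbon C6. C8 carries the ester group. C6 leaves C1 and lands on C3, so C6-C1 breaks and C6-C3 forms. C1 keeps its methyl group. C3 ends up with its hydrogen and the formyl group. The double bonds move by one position around the ring. C1-C8 rises to a double bond, and so does C2-C7. C3-C2 drops to a single bond, and so does C7-C8.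

That settles the drawing. Now to the forecast. The forecaster reasoned that the formyl carbonyl could accept electron density from the ring at the transition state. A formyl group should therefore migrate well. The barrier should stand markedly under that of a plain alkyl shift and over that of a hydrogen shift. The forecaster guessed a single figure for that barrier. The forecaster pictured C6 partly bonded to both C1 and C3 at the transition state. It reasoned that the two partial bonds should be close in length because the same atom would be meeting two similar ring carbons. It expected C6-C1 to be a little shorter than C6-C3. It judged the transition state to be central.

I commit to that list and turn to the calculation. The path runs in one stage.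

I take the breaking bond and begin with C6-C1 at 1.55 Å at the reactant end of the path. Then I move along the path. The optimised structure there has C6-C1 at 1.90 Å at the transition state. The forecast of 2.15 Å for C6-C1 came out 0.25 Å too long.

The forming bond comes next. The same structure shows C6-C3 at 1.89 Å. The forecast of 2.25 Å for C6-C3 came out 0.36 Å too long. The path closes with C6-C3 at 1.54 Å at the product end of the path.

What motion crosses the top? The saddle point has a single imaginary frequency of 442i cm-1. I ask how that motion divides. C6-C3 makes up 53% of the stretching of the two forming and breaking bonds in the imaginary mode, and C6-C1 makes up 47% of the stretching of the two forming and breaking bonds in the imaginary mode.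

Now a different measure. Charges are IAO charges and bond orders are Wiberg bond orders in the IAO basis. The two reacting bonds stand with a C6-C3 bond order of 0.44 at the transition state and a C6-C1 bond order of 0.41. Around the ring I find a C1-C8 bond order of 1.24 and a C2-C7 bond order of 1.47. Beside them stand a C3-C2 bond order of 1.30 and a C7-C8 bond order of 1.36.

I put these on a scale. C6-C3 has made 45% of its change in bond order. C6-C1 has made 56% of its change in bond order. On average the two forming and breaking bonds stand at 50% of their change in bond order. I also note a synchronicity of 0.89 at the transition state. The blind forecast that the transition state would be central holds: the transition state is central.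

The height of the climb is my final question. What follows is electronic energy at B3LYP-D3(BJ)/def2-SVP in the gas phase wherever nothing else is named, with each barrier counted from the minimum at the reactant end of the path. The step comes with a reaction energy in electronic energy between the minima at the two ends of the path at B3LYP-D3(BJ)/def2-SVP in the gas phase that comes to 0.2 kcal/mol.

What does a continuum do to the climb? Going from the gas phase to a conductor-like polarizable continuum model of acetonitrile at B3LYP-D3(BJ)/def2-SVP, in electronic energy, raises the barrier, counted from the reactant at its lowest located minimum, by 1.3 kcal/mol. Going from the gas phase to a conductor-like polarizable continuum model of toluene at B3LYP-D3(BJ)/def2-SVP, in electronic energy, moves the barrier, counted from the reactant at its lowest located minimum, by 0.6 kcal/mol, which counts as about the same.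

Now I check the method on the same geometry. One check comes to a 13.4 kcal/mol barrier in electronic energy above the minimum at the reactant end of the path at M06-2X/6-311+G(d,p)//B3LYP-D3(BJ)/def2-SVP in the gas phase. A second comes to a 13.3 kcal/mol barrier in electronic energy above the minimum at the reactant end of the path at M06-2X/6-31G(d)//B3LYP-D3(BJ)/def2-SVP in the gas phase. A third comes to a 13.9 kcal/mol barrier in electronic energy above the minimum at the reactant end of the path at B3LYP-D3(BJ)/6-31G(d)//B3LYP-D3(BJ)/def2-SVP in the gas phase. The reference figure is a 14.1 kcal/mol barrier in electronic energy above the minimum at the reactant end of the path at B3LYP-D3(BJ)/def2-SVP in the gas phase. The blind forecast of 23.0 kcal/mol for the barrier in electronic energy above the minimum at the reactant end of the path at B3LYP-D3(BJ)/def2-SVP in the gas phase came out 8.9 kcal/mol too high.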